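Look first at what sits on the reacting atoms. The azide `C=C[N:2]=[N+:4]=[N-:8]` carries a vinyl group on N2, and its chain runs from N2 through N4 to the terminal N8. The alkene `[CH2:1]=[C:9](C)CC` has a bare methylene end, C1, and a carbon C9 that bears a methyl and an ethyl group. In the product `C=C[N:2]1[CH2:1][C@@:9](C)(CC)[N:8]=[N:4]1` you find a ring of five atoms as drawn. Which bonds must be made? N2-C1 forms and N8-C9 forms, and C1-C9 and N2-N4 each drop to a single bond. At the saddle point the reacting atoms make up a ring of five atoms.

How high would you put the climb from the structures alone? The forecaster reasoned that an alkene with only alkyl groups should get no strong electronic help. It thought that the vinyl group on N2 would tune the azide without activating it. The forecaster expected the fully substituted centre growing at C9 to push the barrier toward the upper end of what azides and simple alkenes should show. For the reaction energy, the forecaster reasoned that one pi bond of the alkene and the pi system of the azide would be traded for two sigma bonds. It thought that repulsion between lone pairs in the nitrogen-rich ring should keep the release of energy moderate.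

Now you need a convention: energies are given in electronic energy at ωB97M-V/def2-TZVP//B3LYP-D3(BJ)/def2-SVP in the gas phase, unless something else is named, and a barrier is counted from the separated molecules. Under that convention the cycloaddition has a barrier of 22.0 kcal/mol in electronic energy above the separated molecules at ωB97M-V/def2-TZVP//B3LYP-D3(BJ)/def2-SVP in the gas phase. As to the height of the climb, the blind forecast of 25.0 kcal/mol for the barrier in electronic energy above the separated molecules at ωB97M-V/def2-TZVP//B3LYP-D3(BJ)/def2-SVP in the gas phase came out 3.0 kcal/mol too high. The ring closure comes with a -35.0 kcal/mol reaction energy in electronic energy between the separate, relaxed molecules of the two sides at ωB97M-V/def2-TZVP//B3LYP-D3(BJ)/def2-SVP in the gas phase. The blind forecast of -22.0 kcal/mol for the reaction energy in electronic energy between the separate, relaxed molecules of the two sides at ωB97M-V/def2-TZVP//B3LYP-D3(BJ)/def2-SVP in the gas phase came out 13.0 kcal/mol too high.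

Is that the only number you can quote for this saddle point? Keep the geometries fixed and change the level: on the geometries optimised at B3LYP-D3(BJ)/def2-SVP, the saddle point's and those of the minima on both sides, the barrier in electronic energy above the separated molecules in the gas phase comes to 15.1 kcal/mol at B3LYP-D3(BJ)/def2-SVP, 13.8 kcal/mol at B3LYP-D3(BJ)/6-31G(d), 20.9 kcal/mol at M06-2X/6-311+G(d,p), 23.9 kcal/mol at ωB97X-D/def2-TZVP and 22.0 kcal/mol at ωB97M-V/def2-TZVP. Take the shifts against the geometry's own level one by one. With the other small basis, in electronic energy in the gas phase, the change from B3LYP-D3(BJ)/def2-SVP to B3LYP-D3(BJ)/6-31G(d)//B3LYP-D3(BJ)/def2-SVP lowers the barrier, counted from the separated molecules, by 1.3 kcal/mol. With the second functional, in electronic energy in the gas phase, the change from B3LYP-D3(BJ)/def2-SVP to M06-2X/6-311+G(d,p)//B3LYP-D3(BJ)/def2-SVP raises the barrier, counted from the separated molecules, by 5.8 kcal/mol. With the third, in electronic energy in the gas phase, the change from B3LYP-D3(BJ)/def2-SVP to ωB97X-D/def2-TZVP//B3LYP-D3(BJ)/def2-SVP raises the barrier, counted from the separated molecules, by 8.7 kcal/mol.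

What does a surrounding medium do? For the polar medium, going from the gas phase to the SMD (solvation model based on density) continuum model of acetonitrile at B3LYP-D3(BJ)/def2-SVP, in electronic energy, moves the barrier, counted from the separated molecules, by 0.4 kcal/mol, which counts as about the same. For toluene in the conductor-like model, going from the gas phase to a conductor-like polarizable continuum model of toluene at B3LYP-D3(BJ)/def2-SVP, in electronic energy, moves the barrier, counted from the separated molecules, by 0.6 kcal/mol, which counts as about the same. And with the other model of toluene, going from the gas phase to the SMD (solvation model based on density) continuum model of toluene at B3LYP-D3(BJ)/def2-SVP, in electronic energy, moves the barrier, counted from the separated molecules, by 0.8 kcal/mol, which counts as about the same.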